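The question is how high the barrier of this step is, given that one saddle point can be quoted as several correct numbers. In the reaction as drawn, `FC(F)(F)[C:3](=[CH2:5])/[CH:4]=[CH:9]/CCC/[CH:6]=[CH:8]/Cl>>FC(F)(F)[C:3]1=[CH:4][C@H:9]2CCC[C@@H:6]2[C@@H:8](Cl)[CH2:5]1`, C3 carries the trifluoromethyl group, C5 is a methylene end, C8 carries the chlorine, and C9 and C6 are the two ends of a three-carbon tether. The step drawn here, read from left to right, is an intramolecular Diels-Alder reaction. Two bonds form, C5-C8 and C9-C6. C3-C4 gains double-bond character, while C5-C3, C4-C9 and C8-C6 each drop to a single bond. The product holds a six-membered ring fused to a five-membered ring. At the saddle point the ring fusion is trans.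

The forecaster reasoned that the trifluoromethyl group would leave the diene electron-poor, and that the chloroalkene would be only a mild partner for it. It expected no strong pairing of donor and acceptor. It thought the short tether would constrain the trans approach. The forecaster concluded that these points would push the barrier up. It reasoned that turning two pi bonds into two sigma bonds would run strongly downhill, and that the trans-fused rings would take some of that back.

For the numbers, unless something else is named, an energy here is an electronic energy at ωB97M-V/def2-TZVP on geometries from B3LYP-D3(BJ)/def2-SVP in the gas phase and a barrier is counted from the reactant at its lowest located minimum. The calculation gives a barrier that comes to 28.9 kcal/mol above the reactant at its lowest located minimum, in electronic energy at ωB97M-V/def2-TZVP//B3LYP-D3(BJ)/def2-SVP in the gas phase. The blind forecast of 29.0 kcal/mol for the barrier in electronic energy above the reactant at its lowest located minimum at ωB97M-V/def2-TZVP//B3LYP-D3(BJ)/def2-SVP in the gas phase was 0.1 kcal/mol too high, which counts as a hit.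

Zero-point energy is the vibrational energy that a molecule keeps even in its lowest state. With this term included, the step shows a barrier that comes to 29.2 kcal/mol above the reactant at its lowest located minimum, in electronic energy with zero-point energy at ωB97M-V/def2-TZVP//B3LYP-D3(BJ)/def2-SVP in the gas phase. Enthalpy comes next, with a barrier that comes to 28.1 kcal/mol above the reactant at its lowest located minimum, in enthalpy at ωB97M-V/def2-TZVP//B3LYP-D3(BJ)/def2-SVP in the gas phase. Free energy then brings a barrier that comes to 31.8 kcal/mol above the reactant at its lowest located minimum, in free energy (harmonic, 1 atm) at ωB97M-V/def2-TZVP//B3LYP-D3(BJ)/def2-SVP in the gas phase. With the low modes treated after Grimme, the figure is a barrier that comes to 30.9 kcal/mol above the reactant at its lowest located minimum, in free energy (low modes after Grimme, 1 atm) at ωB97M-V/def2-TZVP//B3LYP-D3(BJ)/def2-SVP in the gas phase. A change of standard state brings a barrier that comes to 31.8 kcal/mol above the reactant at its lowest located minimum, in free energy (harmonic, 1 M) at ωB97M-V/def2-TZVP//B3LYP-D3(BJ)/def2-SVP in the gas phase. Beside it stands a barrier that comes to 30.9 kcal/mol above the reactant at its lowest located minimum, in free energy (low modes after Grimme, 1 M) at ωB97M-V/def2-TZVP//B3LYP-D3(BJ)/def2-SVP in the gas phase.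

The count can also start elsewhere. The minimum at the reactant end of the path is a starting point of its own, and from there the calculation shows a barrier that comes to 26.3 kcal/mol above the minimum at the reactant end of the path, in electronic energy at ωB97M-V/def2-TZVP//B3LYP-D3(BJ)/def2-SVP in the gas phase.

Last comes where the step leads. The path ends with a -43.0 kcal/mol reaction energy between the minima at the two ends of the path, in electronic energy at ωB97M-V/def2-TZVP//B3LYP-D3(BJ)/def2-SVP in the gas phase. The level of the geometries shows a -39.2 kcal/mol reaction energy between the minima at the two ends of the path, in electronic energy at B3LYP-D3(BJ)/def2-SVP in the gas phase. The step also shows a -40.5 kcal/mol reaction energy between the reactant and the product, each at its lowest located minimum, in electronic energy at ωB97M-V/def2-TZVP//B3LYP-D3(BJ)/def2-SVP in the gas phase. The blind forecast of -36.0 kcal/mol for the reaction energy in electronic energy between the reactant and the product, each at its lowest located minimum at ωB97M-V/def2-TZVP//B3LYP-D3(BJ)/def2-SVP in the gas phase was 4.5 kcal/mol too high.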